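The forecaster could see a drawing and a list of the bonds that change, and it could not see a single number from the calculation. The drawing is this: `C[C:7](=[C:4]=[NH:3])[CH:6]=[C:9]=N>>[H]/N=[CH:9]\[CH:6]=[C:7](/C)[C:4]#[N:3]`.

On the left, C7 carries the methyl group, is double-bonded to C4 and is single-bonded to C6. C4 is double-bonded on to N3, which holds H3. C6 is double-bonded to C9, and C9 is double-bonded to a second nitrogen with its own hydrogen. On the right, that second nitrogen keeps its hydrogen, C9 holds the former H3, and C4 and N3 make up a cyano group. H3 leaves N3 and goes to C9: C9-H3 forms and N3-H3 breaks. In the same step, C4-N3 rises to a triple bond, C7-C4 drops to a single bond, C7-C6 rises to a double bond and C6-C9 drops to a single bond. At the transition state, N3, C4, C7, C6, C9 and H3 form a ring of six atoms.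

The forecaster judged the driving force to be large. It reasoned that forming the cyano group should be strongly downhill and that conjugation through the new double bond should add to that. The forecaster concluded that a step with this pull should reach its transition state early. N3-H3 should be only slightly stretched there, and C9-H3 should still be long. With that pull behind it, the barrier was expected to lie beneath that of a carbon-to-carbon shift.

Now the calculation, and energies come first. Unless something else is named, an energy here is an electronic energy at ωB97M-V/def2-TZVP on geometries from B3LYP-D3(BJ)/def2-SVP in the gas phase, and a barrier is counted from the minimum at the reactant end of the path. How high is the climb? It comes out as a 76.1 kcal/mol barrier in electronic energy above the minimum at the reactant end of the path at ωB97M-V/def2-TZVP//B3LYP-D3(BJ)/def2-SVP in the gas phase. The blind forecast of 22.0 kcal/mol for the barrier in electronic energy above the minimum at the reactant end of the path at ωB97M-V/def2-TZVP//B3LYP-D3(BJ)/def2-SVP in the gas phase was 54.1 kcal/mol too low. The step as a whole carries a reaction energy of -27.8 kcal/mol in electronic energy between the minima at the two ends of the path at ωB97M-V/def2-TZVP//B3LYP-D3(BJ)/def2-SVP in the gas phase. Between the two ends, the path has a single stage.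

What about the two bonds to the moving hydrogen? The hydrogen starts on nitrogen, with N3-H3 measuring 1.03 Å at the reactant end of the path. The optimised structure at the top of the climb then has N3-H3 measuring 1.40 Å at the transition state. The forecast of 1.25 Å for N3-H3 was 0.15 Å too short. On the receiving side, the carbon ends up with C9-H3 measuring 1.10 Å at the product end of the path. The same bond shows C9-H3 measuring 1.56 Å at the transition state. The forecast of 1.45 Å for C9-H3 was 0.11 Å too short.

The remaining questions concern the electrons. For these, the charges are IAO charges and the bond orders are of Wiberg's kind, in the IAO basis, at B3LYP-D3(BJ)/def2-SVP. In these terms, along the path N3-H3 and C9-H3 change together. The bonds to the moving hydrogen come to a C9-H3 bond order of 0.37 at the transition state and an N3-H3 bond order of 0.44. The nitrogen end of the chain has a C4-N3 bond order of 2.33 and a C7-C4 bond order of 1.45. The stretch toward C9 has a C7-C6 bond order of 1.26 and a C6-C9 bond order of 1.35.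

Next come the three atoms that handle the transfer. The calculation sets H3 with a charge of 0.26 e at the reactant end of the path beside H3 with a charge of 0.17 e at the transition state. The atom giving up the hydrogen appears as N3 with a charge of -0.37 e at the reactant end of the path and then as N3 with a charge of -0.29 e at the transition state. The atom taking it up appears as C9 with a charge of 0.20 e at the reactant end of the path and then as C9 with a charge of 0.09 e at the transition state.

How far has each bond come? C9-H3 stands at 40% of its change in bond order, and N3-H3 stands at 50% of its change in bond order. The two forming and breaking bonds have made 45% of their change in bond order on average, with a synchronicity of 0.89 at the transition state. The blind forecast that the transition state would be early does not hold: the saddle point is central.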